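At the reactant end of the path, before any bond has started to change, the two molecules on the left of this scheme are still separate: `Cl[C:7]#[N+:4][O-:2].CN(C)[C:8]#[N:9]>>CN(C)[c:8]1[o:2][n:4][c:7](Cl)[n:9]1`. As drawn, from left to right, this step is a 1,3-dipolar cycloaddition of a nitrile oxide to a nitrile.

Take the nitrile oxide as a chemist draws it. Its working part is the three-atom chain C7, N4, O2. C7 is joined to N4 by a triple bond, and N4 is joined to O2 by a single bond. N4 carries a formal plus charge and O2 a formal minus charge. The one substituent on this chain is a chlorine, and it sits on C7.

The partner is a nitrile whose carbon carries a dimethylamino group. C8 is joined to N9 by a triple bond, and the amino nitrogen with its two methyl groups is attached to C8. N9 is the bare end of the molecule and bears no group. The only hydrogens in the whole system are those of the two methyl groups, and none of them sits on a reacting atom.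

Now pair up the ends. The chain offers C7 and O2, and the nitrile offers N9 and C8. Two bonds form: C7-N9 is a new bond, and O2-C8 is a new bond. Carbon of the nitrile oxide goes to nitrogen of the nitrile, and oxygen goes to carbon. No atom leaves, and no bond is marked as breaking.

The product is a neutral ring of five atoms, running O2, N4, C7, N9, C8 and back to O2. Chlorine is still on C7, now a ring carbon between N4 and N9. The dimethylamino group is still on C8, now a ring carbon between N9 and O2. The two drawn triple bonds, C7-N4 and N9-C8, end up as bonds of this ring, and the link between N4 and O2 is kept. At the saddle point the reacting atoms form a ring of five atoms.

A bond's progress is the share made of its change in Wiberg bond order from end to end of the path; the energies, electronic, in the gas phase, at B3LYP-D3(BJ)/def2-SVP, count from the complex of the two partners. This step's barrier is 14.2 kcal/mol and its reaction energy -65.2 kcal/mol. The saddle point has C7-N9 at 1.98 Å (bond order 0.34) and O2-C8 at 2.52 Å (bond order 0.12). 19%: so far, on the mean, the two forming bonds have come at the saddle point; over 59 steps of the class, computed alike, the median is 21%, and the middle eight tenths run from 19% to 23%: this step lies at the lower edge of that span, within a point of its end. These steps split at their median reaction energy, -52.5 kcal/mol: the more downhill half has its saddle points at a median of 20%, the other half at 22%: in this class the bonds have come less far at the saddle points of the more downhill steps; this step is of the more downhill half. Three classes computed alike, in the order of their median reaction energies, each with that median and with the median of how far the bonds have come at its saddle points: this step's own class, 59 steps: -52.5 kcal/mol, 21%; 97 steps of the kind a [3,3]-sigmatropic rearrangement of an allylic imidate to an amide (the Overman type): -19.2 kcal/mol, 45%; 330 steps of the kind a four-electron ring opening of a 1-azetine: -6.0 kcal/mol, 47%. A next step of this step's class has 2 points to allow for around the class's median: eight of ten or more of its steps keep within that; less far the more downhill that next step is.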